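Start from what is drawn, since that much needs no calculation: `C/[C:6]([CH3:7])=[CH:8]/[N-:5][N+:4]#[C:2]c1cccnc1>>C[C:6](=[CH2:7])/[CH:8]=[N:5]\[N:4]=[CH:2]\c1cccnc1`. C2 carries a pyridine ring and is triple-bonded to N4, which bears a formal positive charge. N5, next to it, bears a formal negative charge and is bonded to C8. C8 is double-bonded to C6, and C6 holds two methyl groups. One of these is C7, and C7 carries H7. As drawn, from left to right, this step is a [1,6] shift of hydrogen from a methyl group, cis to the dipole on the far carbon of the vinyl group, to the nitrile carbon of an N-vinyl nitrile imine, giving an azine. This shift is one of two rival steps of this nitrile imine, and this record does not show it to beat the other, ring closure to a 4H-pyrazole.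

What must change? As drawn, H7-C2 forms and H7-C7 breaks. Along the chain, C7-C6 rises to a double bond, C6-C8 drops to a single bond and C8-N5 rises to a double bond, while N4-C2 is triple on the left and double on the right. The drawing stops there, and it leaves several things open. Does anything stand on the way between the two ends, such as an intermediate? The path runs in one stage, and the saddle point has a single imaginary frequency of 1299i cm-1.

How does H7 stand between its two carbons at that point? The optimised structure has 1.38 Å for H7-C2 and 1.35 Å for H7-C7 at the transition state. For scale, the calculation has H7-C7 measuring 1.11 Å at the reactant end of the path and H7-C2 measuring 1.10 Å at the product end of the path. How is the motion in the imaginary mode divided? H7-C2 makes up 49% of the stretching of the two forming and breaking bonds in the imaginary mode, and H7-C7 makes up 51% of the stretching of the two forming and breaking bonds in the imaginary mode.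

Lengths alone give no percentage of progress, and that needs a measure of its own. The bond orders are of Wiberg's kind, in the IAO basis and the charges are IAO charges, at B3LYP-D3(BJ)/def2-SVP. How far has each bond come, then? The saddle point has H7-C2 with a bond order of 0.43 at the transition state and H7-C7 with a bond order of 0.49. H7-C2 has covered 46% of the way to its product bond order, and H7-C7 has covered 48% of the way to its product bond order. H7-C7 and H7-C2 are about equally far along at the transition state, with a synchronicity of 0.98 at the transition state. And the chain in between? Its bonds stand at C7-C6 with a bond order of 1.27 at the transition state, C8-N5 with a bond order of 1.32 and C6-C8 with a bond order of 1.49. Does the travelling atom change its charge on the way? The calculation places a charge of 0.13 e on H7 at the reactant end of the path and a charge of 0.12 e on H7 at the transition state.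

Where between reactant and product does all this put the saddle point? The two forming and breaking bonds have made 47% of their change in bond order on average, and this is a central transition state.

Only now comes the cost. Energies are given in electronic energy at ωB97M-V/def2-TZVP//B3LYP-D3(BJ)/def2-SVP in the gas phase and a barrier is counted from the reactant at its lowest located minimum, unless something else is named. How high is the climb, and how much does the figure hang on the method chosen? In the calculation, with the saddle point and the minima on both sides kept as optimised at B3LYP-D3(BJ)/def2-SVP, the barrier in electronic energy above the reactant at its lowest located minimum in the gas phase comes to 25.2 kcal/mol at B3LYP-D3(BJ)/def2-SVP, 26.9 kcal/mol at B3LYP/6-31G(d), 26.8 kcal/mol at M06-2X/6-31G(d), 25.6 kcal/mol at ωB97X-D/def2-TZVP and 25.2 kcal/mol at ωB97M-V/def2-TZVP. Does a surrounding continuum move it? The calculation also tells that at B3LYP-D3(BJ)/def2-SVP, in electronic energy, the SMD (solvation model based on density) continuum model of acetonitrile in place of the gas phase moves the barrier, counted from the reactant at its lowest located minimum, by 0.5 kcal/mol: the two values count as about the same. Where, finally, does the step end? The azine lies at a -26.9 kcal/mol reaction energy at ωB97M-V/def2-TZVP//B3LYP-D3(BJ)/def2-SVP in the gas phase, in electronic energy, between the reactant and the product, each at its lowest located minimum.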